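`CC(C)(C)[c:3]1[n:1][n:8][cH:2][n:5][n:10]1.CO[C:4]#[CH:11]>>CO[C:4]1=[CH:11][C@H:2]2[N:8]=[N:1][C@:3]1(C(C)(C)C)[N:10]=[N:5]2`

`Br[c:3]1[n:1][n:8][cH:2][n:5][n:10]1.CO[C:4]#[CH:11]>>CO[C:4]1=[CH:11][C@@H:2]2[N:8]=[N:1][C@@:3]1(Br)[N:10]=[N:5]2`

Each of the two reactions drawn here, read from left to right, is a Diels-Alder reaction of an azine with an alkyne.

The tert-butyl member and the bromo member share the alkyne, methoxyacetylene, and the same azine core, a tetrazine. That core is a six-membered ring of four nitrogen atoms and two carbon atoms. Its atoms run in the order C3, N1, N8, C2, N5, N10, and C2 carries hydrogen. In the alkyne, C4 carries the methoxy group and C11 carries hydrogen. In both members two bonds form, C3-C4 and C2-C11, and no bond breaks as drawn. The C4-C11 triple bond becomes a double bond. In the azine, C3-N1, C3-N10, N8-C2 and N5-C2 each drop to a single bond, while N1-N8 and N10-N5 each rise to a double bond. The one group that is changed sits on C3: the tert-butyl member has a tert-butyl group there, the bromo member a bromine atom. C3 gains a bond, so the changed group stands directly on a reacting atom. Each product is a bicycle with C2 and C3 as bridgeheads, joined by three bridges of two atoms: N1-N8, N10-N5 and C4-C11, each a double bond. In the product the methoxy group remains on C4, next to C3.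

Either member's barrier starts from the separated molecules; both kinds of energy are computed on one set of geometries, optimised at B3LYP-D3(BJ)/def2-SVP, with the harmonic frequencies from there; every barrier below is computed at B3LYP-D3(BJ)/def2-SVP in the gas phase; two barriers that lie 1.0 kcal/mol or less apart count as too close to call; for the free energies every molecule counts as an ideal gas at 1 atm and 298.15 K; two freely moving molecules have become one body at the saddle point, which trades translation and rotation for vibration, and the free energy counts this trade where the electronic energy does not.

In electronic energy the calculation gives 14.7 kcal/mol for the tert-butyl member and 9.7 kcal/mol for the bromo member: the bromo member has the lower barrier, by 5.0 kcal/mol.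

In free energy one finds a barrier of 28.6 kcal/mol for the tert-butyl member and of 23.4 kcal/mol for the bromo member: the bromo member has the lower barrier, by 5.2 kcal/mol.

The tert-butyl member's barrier moves by +13.9 kcal/mol from electronic energy to free energy, the bromo member's by +13.7 kcal/mol; taken as the bromo member's barrier less the tert-butyl member's, the gap is -5.0 kcal/mol in electronic energy and -5.2 kcal/mol in free energy, a move of 0.2 kcal/mol.

Taking the counted pairs of the class together, 150 pairs of 119 reactions, 13.5 kcal/mol is the median size of a barrier's move and 1.1 kcal/mol that of a gap's; eight of ten gaps move by 1.7 kcal/mol or less; of the 74 pairs whose gap is called in electronic energy, the order in free energy is the same in 43, the reverse in 1 and too close to call in 30; this pair is one of those counted.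

Turning to a further pair of the class, the gap in free energy is usually found within 1.7 kcal/mol of the gap in electronic energy; a single barrier is another matter: its median move, 13.5 kcal/mol, is at least twice the gap's, 1.1 kcal/mol; these numbers leave aside how near the harmonic treatment comes to the truth.

With 0.2 kcal/mol, the move of this pair's gap lies within the allowance of 1.7 kcal/mol; and the order stands: the lower barrier is the bromo member's in electronic energy and in free energy.

How often such an estimate holds was counted on some computed cases of the class; for further cases it may hold less often.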